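How high is the barrier when one aromatic ring swings past its neighbour? You can begin to answer that from the structure alone, so turn first to the drawings. Here is compound P: `[cH:7]1[c:5](-[c:9]2[c:2]([OH:10])ccc[c:4]2[OH:6])[n:3](nc1C(N[C@@H](C1CCCCC1)C(=O)O)=O)-[c:1]1[cH:11]cc(cc1)F`. And here is compound Q: `O[c:13]1[c:17](-[c:16]2[cH:15]c(NS(c3c(N)cccc3)(=O)=O)cc[c:14]2[OH:18])[cH:19]ccc1`.

In each the step is a rotation around the bond linking two aromatic rings, through the flat form. Both molecules therefore ask you the same question about a single bond, and you read them the same way. In neither case does a bond form or break, and start and end are drawn alike. The difference at the moving part lies in the rings themselves. In compound P the bond C9-C5 joins a benzene ring to a five-membered pyrazole ring, whereas in compound Q the bond C16-C17 joins a benzene ring to another benzene ring. The energies and geometries were computed with a neural network potential, OrbMol v2.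

Take compound P first. What sits around its axis? Of the four atoms beside the axis of compound P, C2 bears a hydroxy group, C4 bears a hydroxy group, C7 bears a hydrogen and N3 bears an aryl ring. That aryl ring carries a fluorine atom at the position opposite C1, and the pyrazole ring holds, at the carbon beside C7, an amide chain that ends in a carboxylic acid and a cyclohexane ring. Now follow the motion. At the outset the twist about C9-C5 of compound P is about 65°, at the top 0°, at the finish about 65°. In the flat form of compound P C4 lines up with C7, and C2 with N3. At the top the torsion C4-C9-C5-N3 of compound P comes to 180°. What happens at those meeting points? At the top, where C4 of compound P meets C7, O6···H7 is down to 2.06 Å, and at the top, where C2 of compound P meets N3, O10···C1 is down to 2.55 Å. And the bond itself? The angle C9-C5-C7 of compound P reads 126° at the top, against 131° at the outset and 131° at the finish. Does the neighbouring ring stay still? A turn about N3-C1 of compound P comes with the motion. What does all this cost? The scale is gas-phase electronic energy, from the starting form. The path crosses a saddle point 15.2 kcal/mol above the start for compound P. Each barrier comes from one starting conformer only. End minus start of compound P comes to 0.0 kcal/mol, and the two count as level.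

Move on to compound Q, and read its axis in the same order. Of the four atoms beside the axis of compound Q, C13 bears a hydroxy group, C19 bears a hydrogen, C14 bears a hydroxy group and C15 bears a hydrogen. A sulfonamide chain leaves the ring of C16 at the carbon beside C15, and it ends in a benzene ring that bears an amino group. What does the motion do here? The angle between the two ring planes of compound Q goes from about 55° at the outset to 1° at the top and to about 55° at the finish. Going through the plane brings C14 of compound Q past C19 and C15 past C13. Where C14 of compound Q passes C19, the nearest approach is O18···H19 at 1.96 Å. The path then demands a climb of 7.7 kcal/mol to the saddle point for compound Q. The end of compound Q lies at 0.1 kcal/mol against the start, which counts as level.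

Each molecule has one located saddle point here, and more may exist. Keep that in mind as you read the figures side by side. The potential imitates ωB97M-V in def2-TZVPD. Which molecule pays the dearer toll? The barrier of compound P is 7.5 kcal/mol higher than that of compound Q. Look back at the drawings, with a pyrazole ring in the one and a sulfonamide chain in the other. These are different molecules, so a gap in barrier need not come from the axis alone.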